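I begin with the drawn structures: `O[C@@H]1[C@@H]([C@@H](O)[C@H](n2nnc(c2)[C@H](CC)[OH:5])O[C@@H]1CO)O.CN(C)c1cc[n+:9]([C:4](=O)C)cc1.CC(C)C(=O)[O-:3]>>n1nn([C@H]2[C@@H]([C@@H](O)[C@H]([C@@H](CO)O2)O)O)cc1[C@H](CC)[O:5][C:4](C)=O.[OH:3]C(C(C)C)=O.c1c[n:9]ccc1N(C)C`. Three species stand on the left. The substrate carries its hydroxyl group as O5-H5, on a carbon that also bears an ethyl group and a triazole ring. The acetyl dimethylaminopyridinium has the acetyl carbon C4 on the ring nitrogen N9, and N9 bears the positive charge. The isobutyrate has its negative charge on O3.

The step is an acyl transfer from an acyl pyridinium ion to an alcohol, with a carboxylate taking the proton.

O5-C4 forms. H5-O3 forms. C4-N9 breaks. O5-H5 breaks. I fix that and go on. On the right I see an acetyl group on O5, a neutral carboxylic acid with the former H5 on O3, and a neutral pyridine ring.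

The forecaster had the structures, the bonds that change, the method and what was asked, but no number. I set down its reasoning now. The forecaster pictured a tightly bound ion pair in the gas phase. It reasoned that electrostatics would hold the carboxylate against the cation. It reasoned that reaching the transition state would mean reorganising this pair and bending the acetyl carbon out of plane. It expected that to cost some of the stabilisation. The forecaster judged the pyridinium a very strong acyl donor that the dimethylamino group would temper somewhat. It expected strong base assistance from the carboxylate. It thought the triazole ring would make the hydroxyl slightly more acidic and its oxygen slightly less nucleophilic. It guessed a figure for the barrier.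

For the proton, the forecaster reasoned that an alcohol would be a much weaker acid than a carboxylic acid, particularly in the gas phase. It thought an alkoxide-like oxygen would be poorly stabilised. The proton should not sit between O5 and O3 unless O5 were bonding substantially to C4. The forecaster reasoned that a developing bond to C4 would make O5 more acidic and that the proton would then shift towards the carboxylate. It expected a transition state with the proton largely delivered to O3. It guessed one length for H5-O3 and one for O5-H5.

Now I turn to the calculation. OrbMol v2 (a neural network potential) gave both geometries and energies. The potential imitates ωB97M-V/def2-TZVPD. A small network trained on related steps at the potential's target DFT level corrected the electronic energies. Energies are gas-phase electronic energy, measured from the reactant-side minimum; in that minimum the molecules form one complex.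

How high is the step? The climb comes out as a 17.8 kcal/mol barrier. The blind guess of 12.0 kcal/mol for the barrier ended up 5.8 kcal/mol too low. The step carries a -12.2 kcal/mol reaction energy between the path's two minima, with the products together as one complex. The barrier counts from a single conformer and arrangement of the partners, and a lower one may exist.

Next I look at the acetyl carbon. GFN2-xTB yielded the Wiberg bond orders. At C4 I find O5-C4 at 1.76 Å in the transition structure and C4-N9 measuring 1.59 Å at the transition state. These bonds carry an O5-C4 bond order of 0.49 and a C4-N9 bond order of 0.73. Beside them I set O5-C4 measuring 1.37 Å at the product end and C4-N9 measuring 1.47 Å in the path's first minimum.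

Now the proton. On the receiving side I note an H5-O3 length of 0.98 Å at the path's end. Beside it stands an H5-O3 bond order of 0.59 at the saddle, with H5-O3 of length 1.09 Å at the saddle. The forecast of 1.10 Å for H5-O3 proved 0.01 Å too long.

On the giving side I note O5-H5 at 0.99 Å at the reactant end of the path. Then comes an O5-H5 bond order of 0.24 at the saddle, with an O5-H5 length of 1.37 Å at the transition state. The forecast of 1.35 Å for O5-H5 was 0.02 Å too short. Zero-point energy is not part of the electronic energies, and a hydrogen moves in this step. The drawing leaves out a hydrogen bond from a hydroxyl hydrogen that stays on its atom to O3, present at all three points. At the end of this path the pyridine has left the carbon; a shallow tetrahedral adduct on the way is not ruled out at the reference level.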